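`C/[CH:5]=[CH:7]/[CH2:6][Si:9](F)(F)F>>C[C@H:5]([CH:7]=[CH2:6])[Si:9](F)(F)F`

`F/[CH:5]=[CH:7]/[CH2:6][Si:9](F)(F)F>>F[C@H:5]([CH:7]=[CH2:6])[Si:9](F)(F)F`

One class holds both reactions shown: taken from left to right as drawn, either one is a 1,3-silyl shift of an allylsilane.

The single change between the two structures is the group on C5: a methyl group in the methyl member, a fluoro group in the fluoro member. On the left-hand side of each reaction stands an allylsilane in which the trifluorosilyl group is bonded through Si9 to the methylene carbon C6; C6 is bonded to C7, and C7 is double-bonded to C5. On the right-hand side, C6 is a methylene end double-bonded to C7, and C7 is singly bonded to C5, which carries Si9, one hydrogen and the changed group. In both members the right-hand side has the new Si9-C5 bond and the Si9-C6 bond is gone; C6-C7 rises to a double bond and C7-C5 drops to a single bond. On both sides the changed group sits on C5, itself an atom whose bonds change: on the left-hand side at the opposite end of the allyl chain from Si9, on the right-hand side on the carbon bonded to Si9.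

The four reaction energies are electronic energies, computed at B3LYP-D3(BJ)/def2-SVP; right-hand side less left-hand side, taken between the reactant and the product, each at its lowest located minimum: that is either member's reaction energy; lower means more negative or less positive, and a lower member is named only where the two differ by more than 1.0 kcal/mol; the same structures, those optimised in the gas phase, are used in both media.

For the reaction energy in the gas phase the calculation returns 3.6 kcal/mol for the methyl member and 9.3 kcal/mol for the fluoro member; the methyl member's reaction energy is the lower of the two, by 5.7 kcal/mol.

Taken in a conductor-like polarizable continuum model of toluene, the reaction energy is 3.7 kcal/mol in the methyl member's case and 9.6 kcal/mol in the fluoro member's; the methyl member's reaction energy is the lower of the two, by 5.9 kcal/mol.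

On paper, the fluoro member's reaction forwards and the methyl member's backwards add up to an exchange, whose energy is the fluoro member's reaction energy less the methyl member's.

The methyl member's reaction energy shifts by +0.1 kcal/mol between the gas phase and the conductor-like model of toluene; the fluoro member's shifts by +0.3 kcal/mol: the difference goes from +5.7 kcal/mol to +5.9 kcal/mol, a change of 0.2 kcal/mol.

For this class the count runs over 241 pairs, which draw on 183 reactions: a reaction energy shifts by 0.1 kcal/mol in the median, a difference by 0.1 kcal/mol (sizes only); eight in ten differences change by 0.3 kcal/mol at most; a lower member can be named in the gas phase in 133 pairs: in the conductor-like model of toluene the same member is lower in 127, the other in none, and the call is too close in 6; that count includes this pair.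

Looking ahead to the next pair of this class, the difference in the conductor-like model of toluene can be put equal to the one in the gas phase, a rule that is off by 0.3 kcal/mol or less eight times out of ten; the lower member stays the lower in 127 of 133 pairs that can be ranked; for a single reaction energy the median shift, 0.1 kcal/mol, is not above the 0.1 kcal/mol by which a difference changes; what is measured is the change of medium, not the error of the continuum model.

The rule, applied to this pair, misses by 0.2 kcal/mol, within the 0.3 kcal/mol allowed; the ranking is the same both times: the methyl member lies lower in the gas phase and in the conductor-like model of toluene.

How often such an estimate holds was counted on some computed cases of the class; for further cases it may hold less often.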